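I start at the reactant end, with two separate molecules and every bond still as drawn. On one side I have the carbodiimide `CN=C=NC(C)C`, on the other the acid `O=CO`. I write the whole step out with its labels: `CC(C)N=[C:9]=[N:4]C.[O:7]=[CH:2][OH:6]>>CC(C)/N=[C:9](/[NH:4]C)[O:7][CH:2]=[O:6]`. The step drawn here, read from left to right, is an addition of a carboxylic acid to a carbodiimide over a ring of six, giving the O-acylisourea.

I read the labels. C9 is the central carbon of the carbodiimide. It carries two double bonds to nitrogen. One goes to N4, which bears the methyl group. The other goes to the nitrogen that bears the isopropyl group. In the acid, C2 carries one hydrogen, a double bond to O7 and a single bond to O6. H6 is on O6.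

Now I list what must change. Two bonds form: N4-H6 and C9-O7. One bond breaks: O6-H6. N4-C9 drops to a single bond. O7-C2 drops to a single bond. C2-O6 rises to a double bond. In the drawn product the former H6 is on N4 and O7 is on C9. The other nitrogen keeps its double bond to C9. C2 keeps its hydrogen. The methyl group and the isopropyl group stay where they are.

I fix my terms now. The setting, unless another is named: electronic energy, B3LYP-D3(BJ)/def2-SVP, the gas phase, with a barrier measured from the complex of the two partners. The charges are IAO charges and the bond orders are of Wiberg's kind, in the IAO basis.

The atoms I watch are H6, O6, N4, O7 and C9. 25% of the way along the stretch of the path in which the bonds change, the electronic energy at B3LYP-D3(BJ)/def2-SVP in the gas phase lies 10.3 kcal/mol above the complex of the two partners; N4-H6 measures 1.46 Å (bond order 0.27), C9-O7 measures 2.27 Å (0.08), O6-H6 measures 1.06 Å (0.59).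

Where does the transition state lie? The transition state comes at 40% of the stretch of the path in which the bonds change. The climb comes out as a barrier of 14.8 kcal/mol in electronic energy above the complex of the two partners at B3LYP-D3(BJ)/def2-SVP in the gas phase. Beside it stands a barrier of 16.7 kcal/mol in electronic energy above the complex of the two partners at ωB97M-V/def2-TZVP//B3LYP-D3(BJ)/def2-SVP in the gas phase.

How far have the bonds changed there? The three forming and breaking bonds have made 52% of their change in bond order at the transition state, on average: by that measure (under 40% early, over 60% late) it is central; where it lies on the way, in per cent of the stretch, is another measure.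

Next I take the order of events. Do O6-H6, N4-H6 and C9-O7 change together, or one after the other? Along the path O6-H6 and N4-H6 change together, and along the path C9-O7 lags behind O6-H6.

I compare O6-H6 with C9-O7. O6-H6 is half changed at 33% of the stretch of the path in which the bonds change. C9-O7 is half changed at 64% of that stretch. The path has a single stage.

I turn to C9-O7 and N4-H6 once more. 97% of the way along the stretch of the path in which the bonds change, the electronic energy at B3LYP-D3(BJ)/def2-SVP in the gas phase lies 3.1 kcal/mol above the complex of the two partners; N4-H6 measures 1.02 Å (bond order 0.81), C9-O7 measures 1.50 Å (0.79), O6-H6 measures 1.76 Å (0.08).

The path goes on beyond the point at 97% of that stretch: the energy there is still 5.2 kcal/mol above the minimum at the product end of the path. The calculation gives a -2.1 kcal/mol reaction energy in electronic energy between the minima at the two ends of the path at B3LYP-D3(BJ)/def2-SVP in the gas phase.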